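Bonds made and broken in `C[C@@H:3]1[CH:4]=[C:5](Br)[CH2:9][N:2]=[N:1]1>>C/[CH:3]=[CH:4]\[C:5](Br)=[CH2:9].[N:2]#[N:1]`: C3-N1 and C9-N2 break, and what gets made is extra bond order between atoms already joined. As drawn, from left to right, this step is a retro-Diels-Alder loss of dinitrogen from a 3,6-dihydropyridazine to a diene. The reactant is a six-membered ring, read round as N1, N2, C9, C5, C4, C3, with double bonds at N2-N1 and C4-C5. Substituents: C3 carries a methyl group and one hydrogen and is a drawn stereocentre, C4 has one hydrogen, C5 has the bromine, and C9 is a methylene. One product is dinitrogen, where N2-N1 rises to a triple bond. The other is an open-chain diene running from the methyl group through C3, C4 and C5 to C9. In it, C3-C4 rises to a double bond, with the methyl group and C5 drawn on the same side, C5-C9 rises to a double bond, and C4-C5 drops to a single bond. One level serves throughout, B3LYP-D3(BJ)/def2-SVP, and the energies are electronic; each barrier stands above the reactant at its lowest located minimum; nothing was optimised in a solvent model: the gas-phase geometries are kept, and the energy in such a model is computed on them as they are. This step has a barrier of 12.8 kcal/mol in the gas phase and one of 14.6 kcal/mol in a conductor-like polarizable continuum model of acetonitrile: a change of +1.8 kcal/mol. Taking the 345 counted steps of the class together, the same change of medium shifts the barrier by +1.9 kcal/mol in the median, and by +0.8 kcal/mol to +2.3 kcal/mol in eight of ten; this step is one of the counted; it lies within that span. Turning to a further step of this class, add 1.9 kcal/mol to its barrier in the gas phase to estimate the one in the conductor-like model of acetonitrile, the margin being 1.1 kcal/mol (so far does the span reach from its median); the margin speaks of the shift alone and leaves open whether the continuum model is right; with 1.1 kcal/mol of margin on 1.9 kcal/mol, eight cases of ten share the sign of the shift, while its size runs from +0.8 kcal/mol to +2.3 kcal/mol. Carried out on this step, the rule gives 12.8 kcal/mol plus 1.9 kcal/mol, that is 14.7 kcal/mol, and the calculation in the conductor-like model of acetonitrile has 14.6 kcal/mol; the two lie 0.1 kcal/mol apart, inside the margin; without the 1.9 kcal/mol of the rule the gap is 1.8 kcal/mol.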